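We begin at the benzene end of the drawing: `O=c1c2ccccc2sn1[CH2:5][N:8]1[CH2:3][CH2:7][N:9]([C:1](C2CC2)=[O:6])[CH2:2][CH2:4]1`. The benzene ring is fused to a ring holding sulfur, a nitrogen and a carbonyl, and from that nitrogen we step along the methylene C5 to N8. N8 sits in the ring we care about, and across from it N9 carries the carbonyl carbon C1, with O6 on it and a cyclopropyl group beside it. Reading around from C2, we get the moving part, C2-C4-N8-C3-C7-N9, and that chain takes in every atom of the ring. What happens here is a piperazine ring leaving its chair. In the chair, C5 on N8 is equatorial. A chair stands at the start and a boat-like form at the end. Both geometries and energies were obtained with the neural network potential OrbMol v2.

The forecaster began from the familiar cyclohexane picture, with a barrier and a twist form above the chair, and then adjusted for both nitrogens. N9, carrying the cyclopropyl carbonyl group, was read as an amide nitrogen, almost flat, with its lone pair shared into the carbonyl, so the ring already had less torsion at that corner and the barrier and twist energy were both taken down a little. The strain between the amide plane and its neighbours C2 and C7 was judged to change little along the path. N8 was read as a pyramidal amine with C5 equatorial and its lone pair axial, able to donate into the antibonding orbital of the bond from C5 to the heterocycle nitrogen, and the partial loss of that overlap added a small penalty. A twist form could keep C5 pseudo-equatorial and avoid a severe contact across the ring, and inversion at N8 might ease the path. The heterocycle sat far from the amide, so its contacts were thought to change little. The forecaster settled on a barrier slightly below that of cyclohexane and an end form clearly above the chair.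

The potential approximates ωB97M-V/def2-TZVPD. Now we look at both ring nitrogens, N8 first and then N9 with its carbonyl. The total of the bond angles around N8 reads 337° at the top, against about 340° in the chair and about 345° in the boat-like form. The departure from flat about C1-N9 measures about 0° at the top. Then we turn to the energies. Counting starts at the first minimum, in gas-phase electronic energy. The ring crosses a 7.1 kcal/mol barrier. One starting conformer underlies the barrier. The step ends 4.8 kcal/mol above its start. The board also carries 2.3 kcal/mol for the reverse step. The opposite chair lies beyond this step and was not calculated. Now we hold the forecast against these numbers. The guess of 9.5 kcal/mol for the barrier turned out 2.4 kcal/mol too high. The guess of 4.8 kcal/mol for the end minus the start met the computed value.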